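A: The bonds at stake in `C=C/[CH:5]=[CH:8]\[CH:9]=[CH:7]/[CH2:6]c1ccccc1Cl>>C=C[CH2:5]/[CH:8]=[CH:9]\[CH:7]=[CH:6]\c1ccccc1Cl` are H6-C5, which forms, and H6-C6, which breaks.

B: That moves a hydrogen from C6 to C5. What has to happen along the chain between those two carbons?

A: C6-C7 rises to a double bond, and C9-C8 rises to a double bond. C7-C9 drops to a single bond, and C8-C5 drops to a single bond.

B: What class of step are we dealing with?

A: As drawn, from left to right, this step is a [1,5]-sigmatropic hydrogen shift.

B: Where do the structures for the energies come from?

A: The saddle point and the minima on both sides were optimised at B3LYP-D3(BJ)/def2-SVP. Every other level is a single point on those geometries.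

B: Then two questions are open. How high is the barrier at the geometry's own level, and how far does that number differ from level to level?

A: Barriers are counted from the reactant at its lowest located minimum; unless something else is named they are given in electronic energy, in the gas phase, at B3LYP-D3(BJ)/def2-SVP. For this hydrogen transfer the calculation finds a 36.3 kcal/mol barrier in electronic energy above the reactant at its lowest located minimum at B3LYP-D3(BJ)/def2-SVP in the gas phase.

B: What comes out for the same functional with the dispersion term left off?

A: That calculation yields a 39.2 kcal/mol barrier in electronic energy above the reactant at its lowest located minimum at B3LYP/def2-SVP//B3LYP-D3(BJ)/def2-SVP in the gas phase.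

B: Now keep the functional and change the basis set.

A: The hydrogen shift then has a 38.0 kcal/mol barrier in electronic energy above the reactant at its lowest located minimum at B3LYP-D3(BJ)/def2-TZVP//B3LYP-D3(BJ)/def2-SVP in the gas phase.

B: And the other two functionals?

A: Next comes a 34.2 kcal/mol barrier in electronic energy above the reactant at its lowest located minimum at PBE0-D3(BJ)/def2-SVP//B3LYP-D3(BJ)/def2-SVP in the gas phase. The remaining level gives a 37.7 kcal/mol barrier in electronic energy above the reactant at its lowest located minimum at ωB97X-D/def2-SVP//B3LYP-D3(BJ)/def2-SVP in the gas phase.

B: What about the two ends of the step, in the same order of levels?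

A: The reference point is a 2.2 kcal/mol reaction energy in electronic energy between the separate, relaxed molecules of the two sides at B3LYP-D3(BJ)/def2-SVP in the gas phase. Then comes a 0.6 kcal/mol reaction energy in electronic energy between the separate, relaxed molecules of the two sides at B3LYP/def2-SVP//B3LYP-D3(BJ)/def2-SVP in the gas phase. The change of basis set brings a 1.9 kcal/mol reaction energy in electronic energy between the separate, relaxed molecules of the two sides at B3LYP-D3(BJ)/def2-TZVP//B3LYP-D3(BJ)/def2-SVP in the gas phase. The other two functionals have a 2.0 kcal/mol reaction energy in electronic energy between the separate, relaxed molecules of the two sides at PBE0-D3(BJ)/def2-SVP//B3LYP-D3(BJ)/def2-SVP in the gas phase and a 1.9 kcal/mol reaction energy in electronic energy between the separate, relaxed molecules of the two sides at ωB97X-D/def2-SVP//B3LYP-D3(BJ)/def2-SVP in the gas phase.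

B: Back to the barrier. Set each level against the geometry's own, what is the shift?

A: With the dispersion term left off, going from B3LYP-D3(BJ)/def2-SVP to B3LYP/def2-SVP//B3LYP-D3(BJ)/def2-SVP, in electronic energy in the gas phase, raises the barrier, counted from the reactant at its lowest located minimum, by 2.9 kcal/mol. For the change of basis set, going from B3LYP-D3(BJ)/def2-SVP to B3LYP-D3(BJ)/def2-TZVP//B3LYP-D3(BJ)/def2-SVP, in electronic energy in the gas phase, raises the barrier, counted from the reactant at its lowest located minimum, by 1.6 kcal/mol.

B: And the two remaining functionals?

A: For the second functional, going from B3LYP-D3(BJ)/def2-SVP to PBE0-D3(BJ)/def2-SVP//B3LYP-D3(BJ)/def2-SVP, in electronic energy in the gas phase, lowers the barrier, counted from the reactant at its lowest located minimum, by 2.2 kcal/mol. For the third, going from B3LYP-D3(BJ)/def2-SVP to ωB97X-D/def2-SVP//B3LYP-D3(BJ)/def2-SVP, in electronic energy in the gas phase, raises the barrier, counted from the reactant at its lowest located minimum, by 1.3 kcal/mol.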